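`C/[CH:5]=[N+:4](/C)[O-:7].C[C:8]([N+](=O)[O-])=[CH2:3]>>C[C@@H:5]1[N:4](C)[O:7][CH2:3][C@@:8]1(C)[N+](=O)[O-]`

`C=C/[CH:5]=[N+:4](/C)[O-:7].C[C:8]([N+](=O)[O-])=[CH2:3]>>C=C[C@@H:5]1[N:4](C)[O:7][CH2:3][C@@:8]1(C)[N+](=O)[O-]`

As drawn, from left to right, either reaction is a 1,3-dipolar cycloaddition of a nitrone to an alkene.

The single change between the two structures is the group on C5 of the nitrone: a methyl group in the methyl member, a vinyl group in the vinyl member. In each nitrone, C5 also carries one hydrogen and is doubly bonded to N4, which bears a positive formal charge, a methyl group and O7, the oxygen with the negative formal charge. The alkene partner is identical in both reactions: C8 carries a methyl group and a nitro group and is doubly bonded to C3, a methylene end. Two bonds form in each reaction, C5-C8 and O7-C3. C5-N4 drops to a single bond, and C8-C3 drops to a single bond; no pair of bonded atoms is separated. The changed group stands directly on C5, an atom that gains a bond, and the double bond of the vinyl group remains in the product as drawn. Each product is an isoxazolidine, a saturated ring of five atoms running C5, N4, O7, C3, C8, with N4 and O7 neutral. C8 keeps its methyl and nitro groups, and C5 keeps the changed group.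

Both levels are asked on one set of geometries, optimised at B3LYP-D3(BJ)/def2-SVP; the numbers compared are electronic energies in the gas phase; the two barriers have one kind of zero: the separated molecules; no lower barrier is named where the two lie within 1.0 kcal/mol.

At M06-2X/def2-TZVP, the methyl member has a barrier of 8.8 kcal/mol and the vinyl member one of 7.1 kcal/mol; between the two lies a gap of 1.7 kcal/mol, the vinyl member being the lower.

The methyl member comes to a barrier of 9.3 kcal/mol at ωB97M-V/def2-TZVP, the vinyl member to one of 7.8 kcal/mol: the vinyl member has the lower one, by 1.5 kcal/mol.

Between M06-2X/def2-TZVP and ωB97M-V/def2-TZVP the two barriers move by +0.5 kcal/mol (the methyl member) and +0.7 kcal/mol (the vinyl member): the gap (the vinyl member's barrier less the methyl member's) goes from -1.7 kcal/mol to -1.5 kcal/mol and so moves by 0.2 kcal/mol.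

Over 268 counted pairs, made of 330 reactions of this class, the sizes of the moves have these medians: 0.7 kcal/mol for a barrier, 0.2 kcal/mol for a gap; for eight of ten gaps the move is 0.5 kcal/mol or less; counted over the 170 pairs whose gap is called at M06-2X/def2-TZVP: the same order at ωB97M-V/def2-TZVP in 159, the other order in none, too close to call in 11; this pair is one of those counted.

Where a further pair of the class comes in, take the gap at M06-2X/def2-TZVP as the estimate of the gap at ωB97M-V/def2-TZVP, usually to within 0.5 kcal/mol; a single barrier is another matter: its median move, 0.7 kcal/mol, is at least twice the gap's, 0.2 kcal/mol; none of these numbers says how accurate either level is.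

For this pair the gap's move is 0.2 kcal/mol: within the 0.5 kcal/mol of eight in ten; and the order stands: the lower barrier is the vinyl member's at M06-2X/def2-TZVP and at ωB97M-V/def2-TZVP.

How often such an estimate holds was counted on some computed cases of the class; for further cases it may hold less often.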